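Look at `N[C:2]1=[N:8][CH:7]=[CH:1]C1>>N[C:2]12C[CH:1]1[CH:7]=[N:8]2`: an amino group sits on C2, and a methylene group stands between C2 and C1, bonded to both. A carbon-carbon bond forms, a carbon-nitrogen single bond becomes a double bond, a carbon-carbon double bond becomes a single bond and a carbon-nitrogen double bond becomes a single bond: this pattern the step shares with the other members of its class, steps that start from one molecule, all from a public data set, all recomputed at one level. For the class it counts which bonds change and which of them share an atom, nothing else in the molecule; no member has more than 10 non-hydrogen atoms.

What do you have at the start? You have a five-membered ring of C2, N8, C7, C1 and the methylene carbon, with one nitrogen in it and two double bonds, C2-N8 and C7-C1. C2 bears the amino group and no hydrogen, while C7 and C1 bear one hydrogen each. Which bonds change? C2-C1 forms, joining two atoms that share the methylene carbon as a neighbour. C7-C1 drops to a single bond, C2-N8 drops to a single bond, and C7-N8 rises to a double bond. What is new in the product, `N[C:2]12C[CH:1]1[CH:7]=[N:8]2`? It has a three-membered ring of C2, C1 and the methylene carbon, fused along the new bond to a four-membered ring of C2, C1, C7 and N8. C2 now carries four non-hydrogen neighbours, the amino group among them, and C1 is bonded to C2, C7, the methylene carbon and its hydrogen.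

In this class one molecule passes through the saddle point; level, geometries and harmonic frequencies: B3LYP-D3(BJ)/def2-SVP, gas phase; both barriers count from the minimum at the reactant end of the path. To the electronic barrier is added the change in zero-point energy, the energy that a molecule's vibrations keep even at absolute zero. -1.8 kcal/mol: that is the correction of this step, whose barrier is 67.6 kcal/mol in electronic energy and 65.8 kcal/mol with zero-point energy. Over 190 counted steps of the class: a median correction of -0.9 kcal/mol, -1.7 kcal/mol to -0.4 kcal/mol for four in five; this step's correction lies under that range. The rule to carry over: electronic barrier less 0.9 kcal/mol gives the barrier with zero-point energy, within 0.8 kcal/mol for at least four in five counted steps. Here: 66.7 kcal/mol with the median correction, 65.8 kcal/mol by the calculation: 0.9 kcal/mol apart, outside the margin.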